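What sits where, straight from the drawing: `C[C:3]#[N+:4][CH-:9]/[C:7](C)=[C:1](/c1ccccc1)[CH3:5]>>C/[CH:3]=[N:4]/[CH:9]=[C:7](/C)[C:1](c1ccccc1)=[CH2:5]`. The step drawn here, read from left to right, is a [1,6] shift of hydrogen from a methyl group, cis to the dipole on the far carbon of the vinyl group, to the nitrile carbon of a C-vinyl nitrile ylide, giving a 2-azatriene. Start at the nitrile carbon: C3 carries a methyl group and a triple bond to N4, which bears the formal plus charge. N4 is joined to C9, a carbon with one hydrogen and the formal minus charge. C9 is bonded to C7, which carries another methyl group and a double bond to C1. C1 carries the phenyl group and the methyl carbon C5, and H5 is one of the three hydrogens on C5. In the step, H5 passes from C5 to C3: the H5-C3 bond forms and the H5-C5 bond breaks. C5 becomes a methylene end, and C5-C1 rises to a double bond. C7-C9 rises to a double bond, and C1-C7 drops to a single bond. The triple bond at C3 is drawn double in the product, where C3 holds the former H5 and its methyl group. The product carries no formal charges. Every structure stays as optimised in the gas phase; a solvent model changes the energy alone; every barrier here is an electronic energy at B3LYP-D3(BJ)/def2-SVP; the zero of every barrier is the reactant at its lowest located minimum. For this step a barrier of 11.3 kcal/mol in the gas phase stands beside one of 12.2 kcal/mol in a conductor-like polarizable continuum model of acetonitrile; the shift with the change of medium is +0.9 kcal/mol. Looking at all 166 counted steps of this class, the barrier shifts by a median of +1.2 kcal/mol, in eight of ten steps by +0.8 kcal/mol to +1.5 kcal/mol; this step belongs to those counted and lies within that span. Should a further step of the class come up, add 1.2 kcal/mol to the value in the gas phase, and the result estimates that step's barrier in the conductor-like model of acetonitrile; the margin that goes with the estimate is 0.4 kcal/mol, the farthest that the span runs from its median; such a margin leaves the continuum model's own error aside. Carried out on this step, the rule gives 11.3 kcal/mol plus 1.2 kcal/mol, that is 12.5 kcal/mol, beside 12.2 kcal/mol computed in the conductor-like model of acetonitrile; the two lie 0.3 kcal/mol apart, inside the margin; without the 1.2 kcal/mol of the rule the gap is 0.9 kcal/mol.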